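Start at the reactant end of the path, where every bond is still as drawn on the left of this reaction: `CC(C)(C)/[CH:1]=[CH:2]/C(=[OH+])/[CH:6]=[CH:5]/Cl>>CC(C)(C)[C@@H:1]1[CH+:2]C(O)=[CH:6][C@H:5]1Cl`. The step drawn here, read from left to right, is a Nazarov cyclisation.

The molecule on the left is an open-chain cation built on a run of five carbon atoms: C1, C2, the central carbon, C6 and C5. The central carbon carries the oxygen through a carbon-oxygen double bond, and the oxygen carries one hydrogen and the positive charge as drawn. On either side of the central carbon stands a carbon-carbon double bond: C1 is double-bonded to C2, and C5 is double-bonded to C6. C2 and C6 each bear one hydrogen and are bonded to the central carbon. The outer carbons are the ones that differ. C1 bears one hydrogen and a tert-butyl group. C5 bears one hydrogen and a chlorine atom. At this end of the path C1 and C5 share no bond.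

Now read across to the structure on the right. The product has a ring of five carbon atoms. The one bond that forms is C1-C5, and it joins the two outer carbons of the chain, so the run of five closes on itself. Nothing breaks outright. C1-C2 drops to a single bond, and C6-C5 drops to a single bond. C1 and C5 are now ring carbons with a defined configuration as drawn. The tert-butyl group stays on C1 and the chlorine stays on C5, so these two substituents end up on neighbouring ring atoms. The positive charge has moved in the drawing: the oxygen is now a neutral hydroxyl group on the central carbon, and the charge is drawn on C2, which keeps its hydrogen and stands beside that central carbon. The one double bond of the ring is drawn between the central carbon and C6. Going round the ring from the charged carbon C2, the atoms are the hydroxyl-bearing carbon, C6, C5 and C1.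

Counted from the minimum at the reactant end of the path, the energies are electronic, at B3LYP-D3(BJ)/def2-SVP in the gas phase; how far a bond has come is measured by the share made of its change in Wiberg bond order from end to end of the path. This step's barrier is 22.2 kcal/mol and its reaction energy +12.1 kcal/mol. At the saddle point C1-C5 measures 1.97 Å (bond order 0.50). There the forming bond has come 51% of its way; in its class, 134 steps computed alike, the median is 40% and eight of ten lie between 33% and 50%: this step lies at the upper edge of that span, within a point of its end. These steps split at their median reaction energy, -5.8 kcal/mol: the half with the lower reaction energies has its saddle points at a median of 36%, the other half at 46%: in this class the bonds have come less far at the saddle points of the steps with the lower reaction energies; this step is of the half with the higher reaction energies. The 154 classes computed alike, cut in three by their median reaction energies: in the most downhill third (-108.0 kcal/mol to -35.0 kcal/mol) the classes' saddle points lie at a median of 26%, in the middle third at 39%, in the third at the uphill end (-10.0 kcal/mol to +38.3 kcal/mol) at 51%; this step's class, at -5.8 kcal/mol, is of the last third; for related steps textbooks know this direction, the more downhill the earlier the saddle point, as the Hammond postulate. A next step of this step's class has 10 points to allow for around the class's median: eight of ten or more of its steps keep within that; less far the lower that next step's reaction energy.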